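Question: for the fragmentation `C[C:1](=[O:6])[C:9](C)(C)[CH:5](N)[NH2:8]>>C[C:1]([OH:6])=[C:9](C)C.[H]/[N:8]=[CH:5]\N`, how high is the barrier, how long are O6-H8 and C9-C5 at the saddle point, and where on the path does that saddle point lie?

The forecaster could see the drawn structures, the list of changing bonds, the level and the medium; it could see no energy, no length and no bond order. The structures say this much. The reactant `C[C:1](=[O:6])[C:9](C)(C)[CH:5](N)[NH2:8]` is a ketone whose carbonyl carbon C1 is joined to C9, a carbon that bears two methyl groups and C5. C5 carries two amino groups, and one of them, N8, holds H8. In the step O6-H8 forms, H8-N8 breaks and C9-C5 breaks. The drawn products are the enol `C[C:9](C)=[C:1](C)[OH:6]` and the amidine `[H]/[N:8]=[CH:5]\N`. The reacting atoms O6, H8, N8, C5, C9 and C1 close a ring of six atoms at the transition state.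

The forecaster reasoned that all changes are coupled in one cyclic motion, so that each bond should be partly changed at the saddle point. It thought that fragmentation at the fully substituted C9 would give a tetrasubstituted enol, and that this should bring the barrier down. It argued that a hydrogen on nitrogen should pass easily to a carbonyl oxygen. The second amino group on C5 was expected to support C5 with its lone pair while the carbon-carbon bond stretches. Against that, the forecaster reasoned that a ketone would be traded for an enol of lesser stability and that a strong carbon-carbon bond would have to go. From this balance it guessed a barrier below that of a hydrocarbon analogue. For the geometry it expected H8 to be roughly shared between N8 and O6, and it expected C9-C5 to be clearly stretched. The forecaster judged the transition state to be central.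

Now the calculation, geometry ahead of energy. The carbon-carbon bond starts with C9-C5 measuring 1.57 Å at the reactant end of the path, and the optimised saddle point has C9-C5 measuring 2.55 Å at the transition state. On this distance, the forecast of 2.15 Å for C9-C5 came out 0.40 Å too short. The hydrogen comes next: the N-H bond goes from H8-N8 measuring 1.02 Å at the reactant end of the path to H8-N8 measuring 1.11 Å at the transition state. The contact to oxygen appears as O6-H8 measuring 1.46 Å, to be set beside O6-H8 measuring 0.99 Å at the product end of the path. The blind forecast of 1.25 Å for O6-H8 at the transition state came out 0.21 Å too short.

How far has each bond come? A convention is needed here: the charges are IAO charges and the bond orders are of Wiberg's kind, in the IAO basis, at B3LYP-D3(BJ)/def2-SVP. By that measure C9-C5 stands at 80% of its change in bond order at the transition state, whereas H8-N8 stands at 33% of its change in bond order. For the new bond to oxygen, O6-H8 stands at 31% of its change in bond order. Over the whole set, the three forming and breaking bonds have made 48% of their change in bond order on average, and the computed structure has a synchronicity of 0.67 at the transition state. Regarding the place of the saddle point on the path, the blind forecast that the transition state would be central holds: the saddle point is central.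

The energy remains, and its convention is this: unless something else is named, an energy here is an electronic energy at M06-2X/def2-TZVP on geometries from B3LYP-D3(BJ)/def2-SVP in the gas phase, and a barrier is counted from the minimum at the reactant end of the path. The products' end of the path lies at a 13.2 kcal/mol reaction energy in electronic energy between the minima at the two ends of the path at M06-2X/def2-TZVP//B3LYP-D3(BJ)/def2-SVP in the gas phase. The geometry's own method yields a barrier of 23.4 kcal/mol in electronic energy above the minimum at the reactant end of the path at B3LYP-D3(BJ)/def2-SVP in the gas phase. A second single-point method returns a barrier of 33.4 kcal/mol in electronic energy above the minimum at the reactant end of the path at ωB97M-V/def2-TZVP//B3LYP-D3(BJ)/def2-SVP in the gas phase. The value that answers the question is a barrier of 31.6 kcal/mol in electronic energy above the minimum at the reactant end of the path at M06-2X/def2-TZVP//B3LYP-D3(BJ)/def2-SVP in the gas phase. Set against it, the blind forecast of 36.0 kcal/mol for the barrier in electronic energy above the minimum at the reactant end of the path at M06-2X/def2-TZVP//B3LYP-D3(BJ)/def2-SVP in the gas phase came out 4.4 kcal/mol too high.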